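Student: I keep seeing several numbers for the barrier of one and the same step, so which of them is the barrier?

Tutor: Let us begin with the molecules and come to the numbers afterwards. Here is the step as drawn: `CC(=O)/[CH:2]=[N+:6](/C)[O-:9].C1CC1[CH:8]=[CH2:5]>>CC(=O)[C@H:2]1[N:6](C)[O:9][CH2:5][C@@H:8]1C1CC1` On the left, C2 carries an acetyl group and a hydrogen, and it is double-bonded to N6. N6 carries a methyl group and O9, with a formal positive charge on N6 and a formal negative charge on O9. In the alkene, C8 carries the cyclopropyl group and a hydrogen, while C5 is the methylene end. On the right, two bonds form: C2-C8 and O9-C5. C2-N6 drops to a single bond, and C8-C5 drops to a single bond as well. The product is a five-membered ring, with the acetyl group on C2 and the cyclopropyl group on the neighbouring C8. The step drawn here, read from left to right, is a 1,3-dipolar cycloaddition of a nitrone to an alkene. The transition state in question is endo, with the acetyl carbonyl group s-trans to the C2-N6 double bond, and its reacting atoms form a ring of five.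

What is open? How high does this saddle point stand above the two separate molecules, what happens to that height as we change the kind of energy, and where does the path end? Every answer below belongs to this one saddle point.

We need a convention for the energies: here the level is ωB97M-V/def2-TZVP//B3LYP-D3(BJ)/def2-SVP in the gas phase, energies are told in electronic energy and a barrier is measured from the separated molecules, save where something else is named. On that footing, the calculation gives a 14.4 kcal/mol barrier above the separated molecules, in electronic energy at ωB97M-V/def2-TZVP//B3LYP-D3(BJ)/def2-SVP in the gas phase.

Now take the next kind of energy. Zero-point energy is the energy of vibration that every molecule keeps even in its lowest vibrational state. With this term included, the saddle point carries a 15.7 kcal/mol barrier above the separated molecules, in electronic energy with zero-point energy at ωB97M-V/def2-TZVP//B3LYP-D3(BJ)/def2-SVP in the gas phase. Going from electronic energy to electronic energy with zero-point energy at B3LYP-D3(BJ)/def2-SVP in the gas phase raises the barrier, counted from the separated molecules, by 1.3 kcal/mol.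

What about enthalpy? For this kind of energy, the step shows a 15.0 kcal/mol barrier above the separated molecules, in enthalpy at ωB97M-V/def2-TZVP//B3LYP-D3(BJ)/def2-SVP in the gas phase. Set beside the bare electronic energy, going from electronic energy to enthalpy at B3LYP-D3(BJ)/def2-SVP in the gas phase moves the barrier, counted from the separated molecules, by 0.6 kcal/mol: the two values count as about the same.

And free energy? Here the saddle point carries a 28.9 kcal/mol barrier above the separated molecules, in free energy (harmonic, 1 atm) at ωB97M-V/def2-TZVP//B3LYP-D3(BJ)/def2-SVP in the gas phase. Going from electronic energy to free energy (harmonic, 1 atm) at B3LYP-D3(BJ)/def2-SVP in the gas phase raises the barrier, counted from the separated molecules, by 14.5 kcal/mol.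

Two choices remain inside free energy. The first concerns the low modes: handled after Grimme, they give a 29.4 kcal/mol barrier above the separated molecules, in free energy (low modes after Grimme, 1 atm) at ωB97M-V/def2-TZVP//B3LYP-D3(BJ)/def2-SVP in the gas phase. The second concerns the standard state. With harmonic modes, the other standard state gives a 27.0 kcal/mol barrier above the separated molecules, in free energy (harmonic, 1 M) at ωB97M-V/def2-TZVP//B3LYP-D3(BJ)/def2-SVP in the gas phase. With both choices made, the step shows a 27.5 kcal/mol barrier above the separated molecules, in free energy (low modes after Grimme, 1 M) at ωB97M-V/def2-TZVP//B3LYP-D3(BJ)/def2-SVP in the gas phase.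

Where does the step lead?

The path shows a reaction energy of -18.4 kcal/mol between the minima at the two ends of the path, in electronic energy at B3LYP-D3(BJ)/def2-SVP in the gas phase. The step has a reaction energy of -26.5 kcal/mol between the minima at the two ends of the path, in electronic energy at ωB97M-V/def2-TZVP//B3LYP-D3(BJ)/def2-SVP in the gas phase.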